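`Fc1ccc([N:2]=[N+:8]=[N-:1])cc1.C[C:3]#[CH:5]>>C[c:3]1[n:2](-c2ccc(F)cc2)[n:8][n:1][cH:5]1`

`O=[N+]([O-])c1ccc([N:2]=[N+:8]=[N-:1])cc1.C[C:3]#[CH:5]>>C[c:3]1[n:2](-c2ccc([N+](=O)[O-])cc2)[n:8][n:1][cH:5]1`

Read from left to right, both reactions drawn here are of one class: each is a 1,3-dipolar cycloaddition of an azide to an alkyne.

The 4-fluorophenyl member and the 4-nitrophenyl member share one alkyne, propyne, and the same azide chain of three nitrogen atoms. In propyne, C3 carries the methyl group, C5 carries the terminal hydrogen, and C3-C5 is the triple bond. In the azide chain, N2 is bonded to the aryl ring, N8 stands in the middle with the formal positive charge, and the terminal N1 has the formal negative charge. In each reaction two new bonds form, N2-C3 and N1-C5, and these join the two ends of the azide chain to the two alkyne carbons. No bond is drawn as breaking: N2-N8, N8-N1 and C3-C5 remain as bonds of the new ring. The one group that is changed is the para substituent of the aryl ring on N2: a fluorine atom in the 4-fluorophenyl member, a nitro group in the 4-nitrophenyl member. Its ring carbon lies across the benzene ring from the carbon bonded to N2, so the group stands neither on a reacting atom nor on an atom next to one. Each product is a triazole, a five-membered ring of N2, N8, N1, C5 and C3, with the aryl group on N2, the methyl group on C3 and the hydrogen on C5.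

Both members' barriers are counted from the separated molecules; the energies at both levels rest on the geometries optimised at B3LYP-D3(BJ)/def2-SVP; at 1.0 kcal/mol or less a gap counts as too close to call; the kind of energy and the medium stay the same throughout: electronic energy, in the gas phase.

The 4-fluorophenyl member comes to a barrier of 20.1 kcal/mol at B3LYP/def2-SVP, the 4-nitrophenyl member to one of 19.0 kcal/mol; the gap is 1.1 kcal/mol, and the lower barrier is the 4-nitrophenyl member's.

The 4-fluorophenyl member's barrier stands at 14.3 kcal/mol and the 4-nitrophenyl member's at 13.5 kcal/mol at B3LYP-D3(BJ)/def2-SVP: the two lie 0.8 kcal/mol apart, too close to call.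

The change from B3LYP/def2-SVP to B3LYP-D3(BJ)/def2-SVP moves the 4-fluorophenyl member's barrier by -5.8 kcal/mol and the 4-nitrophenyl member's by -5.5 kcal/mol; the gap, the 4-nitrophenyl member's barrier less the 4-fluorophenyl member's, goes from -1.1 kcal/mol to -0.8 kcal/mol: a move of 0.3 kcal/mol.

With 510 pairs of 385 reactions of this class counted, barriers move by 6.4 kcal/mol in the median, gaps by 0.6 kcal/mol, each taken without its sign; in eight of ten pairs the gap moves by 1.4 kcal/mol at most; 263 of the pairs have a gap that is called at B3LYP/def2-SVP: at B3LYP-D3(BJ)/def2-SVP the order is kept in 197 of these, turned round in 7 and too close to call in 59; this pair is one of those counted.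

Turning to a further pair of the class, the gap at B3LYP/def2-SVP carries over to B3LYP-D3(BJ)/def2-SVP as it is, within 1.4 kcal/mol in eight cases of ten; a barrier by itself moves by 6.4 kcal/mol in the median, at least twice as far as a gap (0.6 kcal/mol); how true either level is lies outside these numbers.

Here the gap moves by 0.3 kcal/mol, which is within the allowance of 1.4 kcal/mol; and the order that is called at B3LYP/def2-SVP cannot be called at B3LYP-D3(BJ)/def2-SVP.

How often such an estimate holds was counted on some computed cases of the class; for further cases it may hold less often.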